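`O=c1o[cH:1][cH:4][cH:7][c:9]1Cl.CC(C)(C)[C:8]#[CH:5]>>CC(C)(C)[C:8]1=[CH:5][C@@H:1]2OC(=O)[C@@:9]1(Cl)[CH:7]=[CH:4]2`

`O=c1o[cH:1][cH:4][cH:7][c:9]1Cl.c1ccc([C:8]#[CH:5])nc1>>O=C1O[C@H:1]2[CH:4]=[CH:7][C@:9]1(Cl)[C:8](c1ccccn1)=[CH:5]2`

As drawn, from left to right, either reaction is a Diels-Alder reaction of a 2-pyrone with an alkyne.

Both reactions use one and the same diene, a chlorinated pyrone, and in both the partner is a terminal alkyne. The pyrone is a six-membered ring of five carbon atoms and one oxygen atom, a cyclic ester whose carbonyl carbon is bonded to the ring oxygen. C1 is the ring carbon on the other side of that oxygen; C1, C4 and C7 each carry a hydrogen, and C9, next to the carbonyl carbon, carries the chlorine. In the alkyne, C5 is the terminal carbon with its hydrogen, and C8 is the inner carbon. In each reaction two bonds form, C9-C8 and C1-C5, and no bond breaks as drawn. C8-C5 drops to a double bond, C9-C7 and C4-C1 each drop to a single bond, and C7-C4 rises to a double bond. The one group that is changed stands on C8, an atom that gains a bond. In the tert-butyl member, C8 is bonded to a carbon with three methyl groups; in the 2-pyridyl member, it is bonded to a pyridine ring through the ring carbon next to the ring nitrogen. Each product is a bridged bicyclic lactone with C1 and C9 as bridgeheads, the chlorine on C9 and the changed group on the alkene carbon C8. The bridges are the ester link, C7-C4 and C8-C5.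

One set of geometries, from B3LYP-D3(BJ)/def2-SVP, serves both kinds of energy, and the harmonic frequencies come from there too; for either member a barrier is the height above the separated molecules; the numbers compared are barriers at B3LYP-D3(BJ)/def2-SVP in the gas phase; two barriers that lie 1.0 kcal/mol or less apart count as too close to call; to get the zero-point-corrected energy, the harmonic vibrations' zero-point energy is added to the electronic energy. For the tert-butyl member the barrier in electronic energy is 17.6 kcal/mol, for the 2-pyridyl member it is 12.3 kcal/mol: the 2-pyridyl member has the lower barrier, by 5.3 kcal/mol. The barriers in the zero-point-corrected energy are 18.3 kcal/mol for the tert-butyl member and 12.9 kcal/mol for the 2-pyridyl member; the gap is 5.4 kcal/mol, and the lower barrier is the 2-pyridyl member's. The barriers move by +0.7 kcal/mol for the tert-butyl member and by +0.6 kcal/mol for the 2-pyridyl member between electronic energy and the zero-point-corrected energy; the 2-pyridyl member's barrier less the tert-butyl member's makes a gap of -5.3 kcal/mol before the change and of -5.4 kcal/mol after, a move of 0.1 kcal/mol. Taking the counted pairs of the class together, 533 pairs of 315 reactions, a barrier's move has a median size of 0.7 kcal/mol, a gap's move one of 0.2 kcal/mol, and eight of ten gaps move by no more than 0.3 kcal/mol; 344 of the pairs have a gap that is called in electronic energy: in the zero-point-corrected energy the order is kept in 336 of these, turned round in none and too close to call in 8; this pair is among those counted. When a further pair of the class is taken up, the estimate of the gap in the zero-point-corrected energy is the gap in electronic energy, to within 0.3 kcal/mol in eight cases of ten; a barrier by itself moves by 0.7 kcal/mol in the median, at least twice as far as a gap (0.2 kcal/mol); what is counted is what the change of the kind of energy does to a pair's gap, not the error of the harmonic treatment. Worked on this pair: a move of 0.1 kcal/mol, within the allowance of 0.3 kcal/mol; and the order stands: the lower barrier is the 2-pyridyl member's in electronic energy and in the zero-point-corrected energy.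

How often such an estimate holds was counted on some computed cases of the class; for further cases it may hold less often.

On the same geometries the more reliable ωB97M-V/def2-TZVP gives electronic barriers of 24.4 kcal/mol for the tert-butyl member and 19.5 kcal/mol for the 2-pyridyl member.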